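`[H]/N=C(\N)c1ccc2[nH]cc(C[C@@H:5](Cc3ccccc3)[C:2]([NH:6][c:1]3ccc(-n4cnc5ccccc54)c[cH:4]3)=[O:7])c2c1`

Rings first. An indole sits at one end, its benzene half carrying an amidine group and its pyrrole half a methylene arm. Another methylene arm ends in a phenyl ring, and both arms meet at the stereocentre C5. At the far end a benzimidazole is tied through a ring nitrogen to a benzene ring, para to the amide nitrogen. Here is the whole thing: `[H]/N=C(\N)c1ccc2[nH]cc(C[C@@H:5](Cc3ccccc3)[C:2]([NH:6][c:1]3ccc(-n4cnc5ccccc54)c[cH:4]3)=[O:7])c2c1`. The neural network potential OrbMol v2 yielded structures and energies. The part to watch is C2-N6, the amide link between the carbonyl carbon on C5 and that nitrogen. The step is a turn around the bond from carbon to nitrogen in an N-aryl amide. On the carbon end sit O7 and C5, with all the indole and phenyl baggage; on the nitrogen end sit H6 and C1, the benzene carbon whose ring neighbour C4 carries a hydrogen.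

The drawing leaves plenty open. Which groups swap places around the carbonyl? How do C1 and H6 get past O7 on the way? Does the axis stretch as it turns, and does the nitrogen stay level? Does the benzene ring stay put? And what does the whole trip cost, in each direction?

Now the geometry, starting with who stands where. In the starting form C1 stands on the side of O7, and in the final form H6 does. The torsion O7-C2-N6-C1 reads -121° at the top of the barrier, against about 10° in the starting form and about 170° in the final form. At the top of the barrier the dihedral angle O7-C2-N6-H6 comes to 106°; it is about 170° in the starting form and about 0° in the final form. At the top of the barrier C1 and H6 straddle the carbonyl plane and lean away from O7. Bond lengths around C2 come next. C2-N6 is 1.37 Å in the starting form, 1.45 Å at the top of the barrier and 1.37 Å in the final form. C2-O7 is 1.22 Å in the starting form, 1.20 Å at the top of the barrier and 1.22 Å in the final form. C2-C5 passes from 1.52 Å through 1.53 Å at the top of the barrier to 1.53 Å. Then the nitrogen and the aryl group it holds. The angle sum at N6 is 357° in the starting form, about 345° at the top of the barrier and 360° in the final form. N6-C1 turns as well on the way: at the top of the barrier the departure from flat about N6-C1 comes to about 50°; it is about 20° in the starting form and about 70° in the final form.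

Now the energies. Gas-phase electronic energy is meant, counted from the first minimum. The forward trip takes a climb of 14.3 kcal/mol to the saddle point. The barrier rests on one initial conformer. The second minimum sits 1.8 kcal/mol above the first. The tally ends at 12.5 kcal/mol for the reverse step. Margin note on the numbers. The potential imitates ωB97M-V with def2-TZVPD. And a last note about the path walked here. Just one of the two paths over the top was computed.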